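`C[CH2:4][OH:8].C/[N:9]=[CH:6]/c1ccoc1`

In the reaction as drawn, C4 carries a methyl group, the hydroxyl oxygen O8, the hydrogen H4 and one further hydrogen, O8 carries H8, N9 carries a methyl group, and C6 carries a furan ring and one hydrogen: `C[CH2:4][OH:8].C/[N:9]=[CH:6]/c1ccoc1>>C[CH:4]=[O:8].C[NH:9][CH2:6]c1ccoc1`. As drawn, from left to right, this step is an uncatalysed transfer of two hydrogens from an alcohol to an imine. The alcohol is ethanol, `C[CH2:4][OH:8]`, and its partner is the imine `C/[N:9]=[CH:6]/c1ccoc1`, in which a double bond joins C6 to N9. The ring carbon attached to C6 is separated from the ring oxygen by one further carbon. H4 passes from C4 to C6: H4-C4 breaks and H4-C6 forms. H8 passes from O8 to N9: O8-H8 breaks and H8-N9 forms. C4-O8 rises to a double bond, giving acetaldehyde, `C[CH:4]=[O:8]`, in which C4 bears the methyl group, O8 and one hydrogen. C6-N9 drops to a single bond, giving the amine `C[NH:9][CH2:6]c1ccoc1`, in which N9 bears its methyl group, the former H8 and C6, while C6 bears the furan ring, the former H4 and its original hydrogen. A solvent model enters by single points alone, on the geometries optimised in the gas phase; the barriers told here are electronic energies, all at B3LYP-D3(BJ)/def2-SVP; a barrier is counted from the separated molecules. For this step a barrier of 20.0 kcal/mol in the gas phase stands beside one of 21.1 kcal/mol in a conductor-like polarizable continuum model of acetonitrile, a shift of +1.1 kcal/mol with the change of medium. With 167 steps of this class counted, the shift of the barrier has +1.3 kcal/mol as its median and +0.6 kcal/mol to +1.9 kcal/mol as the span of eight in ten; this step is one of the counted; it lies within that span. With a further step of the class in view, the estimate of the barrier in the conductor-like model of acetonitrile is the value in the gas phase plus 1.3 kcal/mol; the margin that goes with the estimate is 0.7 kcal/mol (so far does the span reach from its median); the margin takes up the spread of the shift: how near a continuum model comes to a real solvent is another matter; with 0.7 kcal/mol of margin on 1.3 kcal/mol, eight cases of ten share the sign of the shift, while its size runs from +0.6 kcal/mol to +1.9 kcal/mol. This step's barrier by the rule is 20.0 kcal/mol plus 1.3 kcal/mol, which is 21.3 kcal/mol, while the conductor-like model of acetonitrile gives 21.1 kcal/mol; the two lie 0.2 kcal/mol apart, inside the margin; with nothing added the gap would be 1.1 kcal/mol. On the same geometries the more reliable ωB97M-V/def2-TZVP gives this step a gas-phase barrier of 30.1 kcal/mol.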